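The reactant `C[CH2:7][C@H:6]1C[C@H:9]1[CH2:8]O` is a cyclopropane with two neighbouring ring carbons substituted. C6 bears an ethyl group, whose methylene carbon is C7, and C7 holds the hydrogen H7. C9 bears a hydroxymethyl group, whose carbon is C8, and C8 holds both the hydroxyl oxygen and the hydrogen H8. With labels the step is written `C[CH2:7][C@H:6]1C[C@H:9]1[CH2:8]O>>C/[CH:7]=[CH:6]/C/[CH:9]=[CH:8]\O.[H][H]`.

Which bonds must change to reach `C/[CH:7]=[CH:6]/C/[CH:9]=[CH:8]\O` and `[H][H]`? The ring bond C6-C9 breaks, and the cyclopropane is opened. C7-H7 breaks and C8-H8 breaks, and H7-H8 forms as the bond of the hydrogen molecule. C7-C6 rises to a double bond on the ethyl side, and C9-C8 rises to a double bond on the side of the hydroxyl group. The remaining ring carbon ends as the methylene link between the two alkenes.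

What shape does the saddle point take? The reacting atoms H7, C7, C6, C9, C8 and H8 form a ring of six atoms there.

How high is the climb, and from where is it counted? For everything that comes next, the level is B3LYP-D3(BJ)/def2-SVP in the gas phase and the energies are given in electronic energy, unless something else is named; a barrier is counted from the minimum at the reactant end of the path. The calculation gives a barrier of 64.3 kcal/mol in electronic energy above the minimum at the reactant end of the path at B3LYP-D3(BJ)/def2-SVP in the gas phase.

What do the other levels give for the same climb? The same functional with its dispersion term left off gives a barrier of 66.4 kcal/mol in electronic energy above the minimum at the reactant end of the path at B3LYP/def2-SVP//B3LYP-D3(BJ)/def2-SVP in the gas phase. The second functional, in the triple-zeta basis, gives a barrier of 72.8 kcal/mol in electronic energy above the minimum at the reactant end of the path at M06-2X/def2-TZVP//B3LYP-D3(BJ)/def2-SVP in the gas phase. The third functional gives a barrier of 72.1 kcal/mol in electronic energy above the minimum at the reactant end of the path at ωB97M-V/def2-TZVP//B3LYP-D3(BJ)/def2-SVP in the gas phase.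

Where do the products lie against the reactant? The calculation gives a reaction energy of 21.0 kcal/mol in electronic energy between the minima at the two ends of the path at B3LYP-D3(BJ)/def2-SVP in the gas phase. Next comes a reaction energy of 20.6 kcal/mol in electronic energy between the minima at the two ends of the path at B3LYP/def2-SVP//B3LYP-D3(BJ)/def2-SVP in the gas phase. The second functional gives a reaction energy of 25.0 kcal/mol in electronic energy between the minima at the two ends of the path at M06-2X/def2-TZVP//B3LYP-D3(BJ)/def2-SVP in the gas phase. The third gives a reaction energy of 23.9 kcal/mol in electronic energy between the minima at the two ends of the path at ωB97M-V/def2-TZVP//B3LYP-D3(BJ)/def2-SVP in the gas phase.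

How much does the barrier move against the level of the geometry? In the calculation, going from B3LYP-D3(BJ)/def2-SVP to B3LYP/def2-SVP//B3LYP-D3(BJ)/def2-SVP, in electronic energy in the gas phase, raises the barrier, counted from the minimum at the reactant end of the path, by 2.1 kcal/mol. For the second functional, going from B3LYP-D3(BJ)/def2-SVP to M06-2X/def2-TZVP//B3LYP-D3(BJ)/def2-SVP, in electronic energy in the gas phase, raises the barrier, counted from the minimum at the reactant end of the path, by 8.6 kcal/mol. For the third functional, going from B3LYP-D3(BJ)/def2-SVP to ωB97M-V/def2-TZVP//B3LYP-D3(BJ)/def2-SVP, in electronic energy in the gas phase, raises the barrier, counted from the minimum at the reactant end of the path, by 7.8 kcal/mol.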